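Exam question: for the step `FC(F)(F)c1ccc([C:6]#[N+:2][N-:5][CH:9]=[CH2:8])cc1>>FC(F)(F)c1ccc([C:6]2=[N:2][N:5]=[CH:9][CH2:8]2)cc1`, how far along its path does the saddle point lie, and where does that stand among the steps of its class?

Answer: take the reactant `[CH2:8]=[CH:9][N-:5][N+:2]#[C:6]c1ccc(C(F)(F)F)cc1` at its reacting atoms. C6 carries a benzene ring, and the para position of that ring carries a trifluoromethyl group. N2 and N5 carry no substituent: N2 is bonded to C6 and N5, and N5 is bonded to N2 and C9. C9 carries one hydrogen, and C8, the terminal methylene end of the vinyl group, carries two. Neither of these two carbons bears any further group. The formal charges stand as plus on N2 and minus on N5. The product `FC(F)(F)c1ccc([C:6]2=[N:2][N:5]=[CH:9][CH2:8]2)cc1` carries no formal charge, and the benzene ring with its trifluoromethyl group stays on C6.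

The step drawn here, read from left to right, is a 1,5-electrocyclisation of an N-vinyl nitrile imine.

The account of the step runs along the open chain C6, N2, N5, C9, C8. Three of these five atoms are carbons, C6, C9 and C8, and two are nitrogens, N2 and N5. The two ends of the chain are C6 and C8, and one new bond forms between them: C6-C8. No bond breaks as drawn, and each remaining change lies between atoms that stay bonded. C6-N2 is drawn triple in the reactant and double in the product. N5-C9 rises to a double bond. C9-C8 drops to a single bond. N5-N2 is drawn single on both sides of the arrow. The hydrogens stay where they are, two on C8 and one on C9, on both sides of the arrow. The benzene ring and the trifluoromethyl group stand outside these changes.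

The product holds a five-membered ring of three carbons and two nitrogens, with two double bonds in it. In that product N2 is doubly bonded to C6 and singly bonded to N5, and N5 is doubly bonded to C9. C6 is bonded to N2, C8 and the benzene ring, and C8 is a ring methylene bonded to C6 and C9.

How far a bond has come means the share that it has made of its change in Wiberg bond order between the path's two ends; energies are electronic, at B3LYP-D3(BJ)/def2-SVP, in the gas phase, counted from the minimum at the reactant end of the path. The step has a barrier of 18.1 kcal/mol and a reaction energy of -38.0 kcal/mol. At the saddle point C6-C8 measures 2.40 Å (bond order 0.33). At the saddle point the forming bond has come 28% of its way; its class, 104 steps computed alike, has a median of 26%, with eight of ten from 25% to 28%: this step lies at the upper edge of that span, within a point of its end. Cut in two at their median reaction energy, -39.9 kcal/mol, these steps stand so: the more downhill half has its saddle points at a median of 26%, the other half at 27%: within a point of each other: in this class the two halves do not part; this step is of the less downhill half. The 154 classes computed alike, cut in three by their median reaction energies: in the most downhill third (-108.0 kcal/mol to -35.0 kcal/mol) the classes' saddle points lie at a median of 26%, in the middle third at 39%, in the third at the uphill end (-10.0 kcal/mol to +38.3 kcal/mol) at 51%; this step's class, at -39.9 kcal/mol, is of the first third; for related steps textbooks know this direction, the more downhill the earlier the saddle point, as the Hammond postulate. On a next step of this step's class allow for 2 points to either side of the class's median: eight of ten or more of its steps lie within that. With the geometries unchanged, a better level, ωB97M-V/def2-TZVP, gives this step a reaction energy of -50.4 kcal/mol. ωB97M-V/def2-TZVP also gives this step a barrier of 13.6 kcal/mol, though there it is not clearly the better level. At ωB97M-V/def2-TZVP the median reaction energy for this step's class would be about -51 kcal/mol in place of -39.9 kcal/mol.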